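At the reactant end of the path, with every bond still as drawn on the left, there stand two partners, `[CH2:9]=[NH+:1][CH2-:7]` and `CS[C:2]#[C:5]C`. The whole step is drawn as `[CH2:9]=[NH+:1][CH2-:7].CS[C:2]#[C:5]C>>CS[C:2]1=[C:5](C)[CH2:9][NH:1][CH2:7]1`. As drawn, from left to right, this step is a 1,3-dipolar cycloaddition of an azomethine ylide to an alkyne.

In the azomethine ylide, a chain of three heavy atoms runs from C9 through N1 to C7. C9 is a methylene end joined to N1 by a double bond. N1 carries a hydrogen and a formal positive charge, and C7 is another methylene end, with a formal negative charge. In the alkyne, C2 and C5 share a triple bond. C2 bears the methylthio group through its sulfur, and C5 bears a methyl group. The labels in the product say which end meets which: C9 is bonded to C5, the carbon with the methyl group, and C7 is bonded to C2, the carbon with the sulfur. Two bonds form, C9-C5 and C7-C2. C9-N1 drops to a single bond. C5-C2 is drawn as a double bond in the product. The product holds a ring of five atoms: C2, C5, C9, N1 and C7. Both formal charges are absent from the product as drawn.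

What follows is electronic energy at B3LYP-D3(BJ)/def2-SVP in the gas phase, with each barrier counted from the complex of the two partners, wherever nothing else is named. In the same way, by bond order is meant the Wiberg bond order in the IAO basis. The atoms to look at are C9 and C5, then C7 and C2. In the calculation, at 2% of the stretch of the path in which the bonds change, the electronic energy at B3LYP-D3(BJ)/def2-SVP in the gas phase is 1.8 kcal/mol above the complex of the two partners, with C9-C5 at 2.77 Å (bond order 0.08), C7-C2 at 2.81 Å (0.07).

Where does the transition state lie? The transition state lies at 24% of the stretch of the path in which the bonds change. How high is it? The calculation gives a 3.0 kcal/mol barrier at B3LYP-D3(BJ)/def2-SVP in the gas phase, in electronic energy, above the complex of the two partners, and beside it stands a 3.6 kcal/mol barrier at ωB97M-V/def2-TZVP//B3LYP-D3(BJ)/def2-SVP in the gas phase, in electronic energy, above the complex of the two partners. How far have the two forming bonds come there? Early or late is judged here by the bond orders: on average the two forming bonds have come 17% of their way at the transition state (early under 40%, late over 60%), which makes it early; the place on the way, in per cent of the stretch, is a second measure. Along the path the bonds change in one stage.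

Then C9-C5 and C7-C2 come back into view. On the computed path, at 99% of the stretch of the path in which the bonds change, the electronic energy at B3LYP-D3(BJ)/def2-SVP in the gas phase is 62.2 kcal/mol below the complex of the two partners, with C9-C5 at 1.55 Å (bond order 0.97), C7-C2 at 1.59 Å (0.95). At 99% of that stretch the path is not yet at its end: the energy there lies 15.6 kcal/mol above the minimum at the product end of the path. The step as a whole has a reaction energy of -77.8 kcal/mol at B3LYP-D3(BJ)/def2-SVP in the gas phase, in electronic energy, between the minima at the two ends of the path.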